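What can be trusted before any number is the drawing: `Fc1ccc([C:2]#[N+:7][O-:6])cc1.CS[C:9]#[CH:8]>>CS[c:9]1[c:2](-c2ccc(F)cc2)[n:7][o:6][cH:8]1`. C2 carries the fluorophenyl ring and is joined to N7, and N7 is joined to O6. On the other partner, C9 bears the methylthio group and C8 bears a hydrogen. C2-C9 forms and O6-C8 forms, and these two bonds close the ring of `CSc1conc1-c1ccc(F)cc1`.

The step drawn here, read from left to right, is a 1,3-dipolar cycloaddition of a nitrile oxide to an alkyne.

What would the structures alone lead one to expect? The forecaster thought the aryl group on C2 would slightly raise the barrier. The forecaster argued that the sulfur on C9 should assist the interaction with the dipole. The forecaster judged that the methylthio group beside the aryl group would carry some cost at the transition state. The forecaster concluded that the barrier should be pushed up somewhat. For the whole step, the forecaster expected the conversion of two pi bonds into two sigma bonds to release energy. The forecaster reasoned that the loss of the dipole should add to this. The forecaster thought the adjacent aryl and thioether groups should take some of it back.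

A barrier means nothing until its terms are fixed. What are they here? Energies are given in electronic energy at ωB97M-V/def2-TZVP//B3LYP-D3(BJ)/def2-SVP in the gas phase and a barrier is counted from the separated molecules, unless something else is named. The calculation gives a barrier of 13.3 kcal/mol above the separated molecules, in electronic energy at ωB97M-V/def2-TZVP//B3LYP-D3(BJ)/def2-SVP in the gas phase. The blind forecast of 14.0 kcal/mol for the barrier in electronic energy above the separated molecules at ωB97M-V/def2-TZVP//B3LYP-D3(BJ)/def2-SVP in the gas phase proved 0.7 kcal/mol too high, which counts as a hit.

Is that the number to believe, though? Other kinds of energy have to be checked. Next comes a barrier of 13.8 kcal/mol above the separated molecules, in electronic energy with zero-point energy at ωB97M-V/def2-TZVP//B3LYP-D3(BJ)/def2-SVP in the gas phase. Then stands a barrier of 13.5 kcal/mol above the separated molecules, in enthalpy at ωB97M-V/def2-TZVP//B3LYP-D3(BJ)/def2-SVP in the gas phase.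

The free energy of activation is the difference in Gibbs free energy between the saddle point and its starting point, the quantity that fixes the rate constant. What does it amount to here? The harmonic treatment yields a barrier of 25.6 kcal/mol above the separated molecules, in free energy (harmonic, 1 atm) at ωB97M-V/def2-TZVP//B3LYP-D3(BJ)/def2-SVP in the gas phase. A change of standard state yields a barrier of 23.7 kcal/mol above the separated molecules, in free energy (harmonic, 1 M) at ωB97M-V/def2-TZVP//B3LYP-D3(BJ)/def2-SVP in the gas phase. The low modes need a separate look, and their treatment brings a barrier of 26.5 kcal/mol above the separated molecules, in free energy (low modes after Grimme, 1 atm) at ωB97M-V/def2-TZVP//B3LYP-D3(BJ)/def2-SVP in the gas phase. With both choices made, the value is a barrier of 24.6 kcal/mol above the separated molecules, in free energy (low modes after Grimme, 1 M) at ωB97M-V/def2-TZVP//B3LYP-D3(BJ)/def2-SVP in the gas phase.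

And must the count start from the separated molecules? Starting from the partners in contact, the same saddle point stands at a barrier of 19.6 kcal/mol above the complex of the two partners, in electronic energy at ωB97M-V/def2-TZVP//B3LYP-D3(BJ)/def2-SVP in the gas phase. In the free energy just named, that start yields a barrier of 20.2 kcal/mol above the complex of the two partners, in free energy (low modes after Grimme, 1 M) at ωB97M-V/def2-TZVP//B3LYP-D3(BJ)/def2-SVP in the gas phase. This zero is the minimum at the reactant end of the path.

How far apart do the two zeros stand? Counted from the complex of the two partners the barrier in electronic energy at B3LYP-D3(BJ)/def2-SVP in the gas phase is 8.1 kcal/mol higher than counted from the separated molecules. The depth of the complex is no sharp number here: in a double-zeta basis close partners borrow each other's basis functions, and that lowers both the complex and the transition state by a few kcal/mol against the separated molecules.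

Where, finally, does the step lead? The path has a reaction energy of -75.3 kcal/mol between the minima at the two ends of the path, in electronic energy at ωB97M-V/def2-TZVP//B3LYP-D3(BJ)/def2-SVP in the gas phase. The same path has a reaction energy of -70.9 kcal/mol between the minima at the two ends of the path, in electronic energy at B3LYP-D3(BJ)/def2-SVP in the gas phase. The two sides have a reaction energy of -83.3 kcal/mol between the separate, relaxed molecules of the two sides, in electronic energy at ωB97M-V/def2-TZVP//B3LYP-D3(BJ)/def2-SVP in the gas phase. On the energy of the whole step, the blind forecast of -62.0 kcal/mol for the reaction energy in electronic energy between the separate, relaxed molecules of the two sides at ωB97M-V/def2-TZVP//B3LYP-D3(BJ)/def2-SVP in the gas phase proved 21.3 kcal/mol too high.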